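`CNCC(=O)Nc1cc(OC)ccc1[C:8](c1ccc2c(c1)C=CC(C)(C)O2)=[CH2:6].C[C:5](C)C`

C6 is a methylene carbon, double-bonded to C8, and C8 bears two benzene rings. One of them carries a methoxy group and, on the ring carbon next to the one bonded to C8, an amide nitrogen whose acyl chain ends in a methylamino group. The other benzene ring is fused to a six-membered ring that holds an oxygen atom, a carbon-carbon double bond and a carbon with two methyl groups. C5 is the central carbon of the tert-butyl radical, with three methyl groups on it. A neural network potential, OrbMol v2, did the calculation.

The reaction as drawn is `CNCC(=O)Nc1cc(OC)ccc1[C:8](c1ccc2c(c1)C=CC(C)(C)O2)=[CH2:6].C[C:5](C)C>>CNCC(=O)Nc1cc(OC)ccc1[C:8](c1ccc2c(c1)C=CC(C)(C)O2)[CH2:6][C:5](C)(C)C`.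

Which bonds change? C6-C5 is the new bond, and C6-C8 drops to a single bond. In the product the radical carbon is C8.

The reaction is an addition of a carbon radical to the methylene end of a vinyl arene.

How high is the barrier, and how many numbers can this one saddle point carry? For all that comes next, numbers mean electronic energy, gas phase, with barriers from the separated molecules, where nothing else is named. The calculation finds a barrier that comes to 2.6 kcal/mol in electronic energy above the separated molecules. Only one starting conformer was followed. The energy of the separated reactants was raised by four tenths of a kcal/mol, a correction fitted to DFT for this class.

What becomes of this number in another kind of energy? The computed free energy gives a barrier that comes to 16.7 kcal/mol in free energy (Grimme, 1 atm) above the separated molecules. In the same terms, going from electronic energy to free energy (Grimme, 1 atm) raises the barrier, counted from the separated molecules, by 14.1 kcal/mol.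

Does the standard state matter as well? The standard state of a free energy is the reference pressure or concentration of each species to which the number refers. With the other standard state, the result is a barrier that comes to 14.9 kcal/mol in free energy (Grimme, 1 M) above the separated molecules. Put as a shift, going from electronic energy to free energy (Grimme, 1 M) raises the barrier, counted from the separated molecules, by 12.3 kcal/mol.

From where is the barrier counted? Two partners allow two zeros, and each of the numbers so far belongs to the separated molecules. The other zero is the pair of partners as one unit. There the calculation has a barrier that comes to 6.2 kcal/mol in electronic energy above the complex of the two partners. Between the two zeros, counted from the complex of the two partners the barrier in electronic energy is 3.6 kcal/mol higher than counted from the separated molecules. The free-energy counterpart is a barrier that comes to 8.0 kcal/mol in free energy (Grimme, 1 atm) above the complex of the two partners.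

The step has a reaction energy of -27.5 kcal/mol in electronic energy between the minima at the two ends of the path. The potential's model is ωB97M-V/def2-TZVPD.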